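The reactant `COC[C@@H]1C[N:5]([Si:2](C)(C)C)[C:9]1=[O:8]` contains a four-membered ring. Within that ring, N5 bears a trimethylsilyl group through Si2, C9 bears the carbonyl oxygen O8, and N5 and C9 are directly bonded. The ring carbon next to C9 carries a methoxymethyl group. Si2 and O8 are therefore attached to the two ends of the N5-C9 bond. The step as drawn is `COC[C@@H]1C[N:5]([Si:2](C)(C)C)[C:9]1=[O:8]>>COC[C@@H]1C[N:5]=[C:9]1[O:8][Si:2](C)(C)C`. As drawn, from left to right, this step is a 1,3-shift of a silyl group from nitrogen to oxygen. Si2-N5 breaks and Si2-O8 forms; in the product, N5-C9 rises to a double bond and C9-O8 drops to a single bond.

The saddle point and the minima on both sides were optimised at B3LYP-D3(BJ)/def2-SVP, and each of the other levels is a single point on those structures. How high is the barrier at the level of the optimisation, what is the energy of the step, and how far do these numbers differ from level to level? Energies are given in electronic energy at B3LYP-D3(BJ)/def2-SVP in the gas phase, unless something else is named, and a barrier is counted from the reactant at its lowest located minimum. The calculation finds a barrier in electronic energy above the reactant at its lowest located minimum at B3LYP-D3(BJ)/def2-SVP in the gas phase that comes to 39.9 kcal/mol. The end points of the step are separated by a reaction energy in electronic energy between the separate, relaxed molecules of the two sides at B3LYP-D3(BJ)/def2-SVP in the gas phase that comes to 13.8 kcal/mol.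

Keeping the basis set and changing the functional leads to a barrier in electronic energy above the reactant at its lowest located minimum at PBE0-D3(BJ)/def2-SVP//B3LYP-D3(BJ)/def2-SVP in the gas phase that comes to 38.6 kcal/mol. In electronic energy in the gas phase, the change from B3LYP-D3(BJ)/def2-SVP to PBE0-D3(BJ)/def2-SVP//B3LYP-D3(BJ)/def2-SVP lowers the barrier, counted from the reactant at its lowest located minimum, by 1.4 kcal/mol. For the end points of the step, this single point yields a reaction energy in electronic energy between the separate, relaxed molecules of the two sides at PBE0-D3(BJ)/def2-SVP//B3LYP-D3(BJ)/def2-SVP in the gas phase that comes to 14.3 kcal/mol. Another functional with that basis set brings a barrier in electronic energy above the reactant at its lowest located minimum at ωB97X-D/def2-SVP//B3LYP-D3(BJ)/def2-SVP in the gas phase that comes to 40.1 kcal/mol. In electronic energy in the gas phase, the change from B3LYP-D3(BJ)/def2-SVP to ωB97X-D/def2-SVP//B3LYP-D3(BJ)/def2-SVP moves the barrier, counted from the reactant at its lowest located minimum, by 0.2 kcal/mol, which counts as about the same. Its companion for the end points is a reaction energy in electronic energy between the separate, relaxed molecules of the two sides at ωB97X-D/def2-SVP//B3LYP-D3(BJ)/def2-SVP in the gas phase that comes to 14.0 kcal/mol. Changing functional and basis set at once leads to a barrier in electronic energy above the reactant at its lowest located minimum at M06-2X/def2-TZVP//B3LYP-D3(BJ)/def2-SVP in the gas phase that comes to 37.5 kcal/mol. In electronic energy in the gas phase, the change from B3LYP-D3(BJ)/def2-SVP to M06-2X/def2-TZVP//B3LYP-D3(BJ)/def2-SVP lowers the barrier, counted from the reactant at its lowest located minimum, by 2.4 kcal/mol. The end points of the step are then separated by a reaction energy in electronic energy between the separate, relaxed molecules of the two sides at M06-2X/def2-TZVP//B3LYP-D3(BJ)/def2-SVP in the gas phase that comes to 8.4 kcal/mol.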